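`C=[CH:2][N:9]=[C:5](C)[CH3:8]`

On the drawing, a vinyl group sits on the nitrogen N9 and two methyl groups sit on the imine carbon C5: `C=[CH:2][N:9]=[C:5](C)[CH3:8]>>C=[C:2]=[N+:9]=[C-:5]C.[CH4:8]`. In this step a carbon-hydrogen bond forms, a carbon-carbon bond breaks, a carbon-hydrogen bond breaks and a carbon-nitrogen single bond becomes a double bond; the steps of its class, steps that start from one molecule, taken from two public data sets and computed anew, all share this pattern of bonds between the same elements. Of a structure only the changing bonds, and which of them have an atom in common, decide on membership; 10 non-hydrogen atoms is the largest member's size.

The reactant is a neutral open-chain imine with six non-hydrogen atoms, five carbons and one nitrogen. N9 carries a double bond to C5 and a single bond to C2, the inner carbon of the vinyl group. C2 bears the hydrogen H2 and a double bond to a terminal methylene carbon. One of the two methyl groups on C5 is labelled C8. Two bonds break: C2-H2 on the vinyl side and C8-C5 on the imine side. The new bond C8-H2 forms between two atoms that stand apart in the drawn chain, with C2, N9 and C5 between them. C2-N9 rises to a double bond. One molecule gives two. One product is methane, `[CH4:8]`, made up of C8, its three original hydrogens and H2. The other, `C=[C:2]=[N+:9]=[C-:5]C`, is a chain of cumulated double bonds running from the methylene carbon through C2 and N9 to C5. In it, C2 bears two double bonds, N9 bears a formal positive charge, and C5 bears a formal negative charge and one methyl group.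

The two barriers are taken from the minimum at the reactant end of the path; one level serves throughout, B3LYP-D3(BJ)/def2-SVP, for geometries and harmonic frequencies too; free energies are for an ideal gas at 1 atm, 298.15 K; in this class one molecule passes through the saddle point. From electronic to Gibbs free energy a barrier adds three changes: zero-point energy, thermal enthalpy, and entropy times minus the temperature. A correction of -6.2 kcal/mol leads from this step's barrier of 89.8 kcal/mol in electronic energy to 83.6 kcal/mol in free energy. A lone molecule gives up neither its translation nor much of its rotation on the way up, so the entropy term stays small: -0.9 kcal/mol. 69 of this class's steps give a median correction of -6.3 kcal/mol; their middle four fifths span -7.3 kcal/mol to -4.1 kcal/mol; the step told here lies inside that range. For a further step of the class: its electronic barrier less 6.3 kcal/mol, margin 2.2 kcal/mol: enough in at least four of five counted steps. For this step the median correction gives 83.5 kcal/mol, the computed barrier 83.6 kcal/mol: a gap of 0.1 kcal/mol, inside the margin.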